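Read as drawn, the reactant `C[CH2:5][C-:1]=[NH2+:7]` carries a formal negative charge on C1 and a formal positive charge on N7, which bears two hydrogens and is drawn doubly bonded to C1. On the other side of C1 stands C5, a saturated carbon with a methyl group and with H5 among its hydrogens. C1 itself has no hydrogen at all.

What must happen to reach `C/[CH:5]=[CH:1]\[NH2:7]`? In the product C1 holds the former H5, and both formal charges are gone. C5-H5 breaks and C1-H5 forms, so the hydrogen passes between two carbons that are bonded to each other. In the same step C1-C5 rises to a double bond and N7-C1 drops to a single bond, leaving an amino group on an alkene carbon.

What shape does the saddle point take? C1, C5 and H5 make a three-membered ring there, with the hydrogen bridging the two carbons. N7 stands outside that ring, and its bond to C1 changes all the same.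

How high is the climb for such a shift between neighbours, and where does the path end? An energy needs its convention: what follows is electronic energy at B3LYP-D3(BJ)/def2-SVP in the gas phase wherever nothing else is named, with each barrier counted from the minimum at the reactant end of the path. The geometries of the saddle point and of the minima on both sides were optimised there, and the result is a 26.7 kcal/mol barrier in electronic energy above the minimum at the reactant end of the path at B3LYP-D3(BJ)/def2-SVP in the gas phase. For the other end of the path the same calculation yields a reaction energy in electronic energy between the minima at the two ends of the path at B3LYP-D3(BJ)/def2-SVP in the gas phase that comes to -33.9 kcal/mol.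

What part of this number belongs to the dispersion term? Single points with the term removed give a 26.5 kcal/mol barrier in electronic energy above the minimum at the reactant end of the path at B3LYP/def2-SVP//B3LYP-D3(BJ)/def2-SVP in the gas phase. Put as a shift, at B3LYP-D3(BJ)/def2-SVP, in electronic energy, the D3(BJ) dispersion term moves the barrier, counted from the minimum at the reactant end of the path, by 0.2 kcal/mol, which counts as about the same. The reaction energy comes with it as a reaction energy in electronic energy between the minima at the two ends of the path at B3LYP/def2-SVP//B3LYP-D3(BJ)/def2-SVP in the gas phase that comes to -34.0 kcal/mol.

What does a level of another name say of the same structures? The next single points return a 27.2 kcal/mol barrier in electronic energy above the minimum at the reactant end of the path at M06-2X/def2-TZVP//B3LYP-D3(BJ)/def2-SVP in the gas phase. Against the geometry's own level, going from B3LYP-D3(BJ)/def2-SVP to M06-2X/def2-TZVP//B3LYP-D3(BJ)/def2-SVP, in electronic energy in the gas phase, moves the barrier, counted from the minimum at the reactant end of the path, by 0.5 kcal/mol, which counts as about the same. Beside the barrier stands a reaction energy in electronic energy between the minima at the two ends of the path at M06-2X/def2-TZVP//B3LYP-D3(BJ)/def2-SVP in the gas phase that comes to -33.4 kcal/mol.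

One level remains to be asked. Its answer for the far end of the path is a reaction energy in electronic energy between the minima at the two ends of the path at ωB97M-V/def2-TZVP//B3LYP-D3(BJ)/def2-SVP in the gas phase that comes to -31.6 kcal/mol. For the hydrogen shift itself it gives a 27.9 kcal/mol barrier in electronic energy above the minimum at the reactant end of the path at ωB97M-V/def2-TZVP//B3LYP-D3(BJ)/def2-SVP in the gas phase. Measured against the starting value, going from B3LYP-D3(BJ)/def2-SVP to ωB97M-V/def2-TZVP//B3LYP-D3(BJ)/def2-SVP, in electronic energy in the gas phase, raises the barrier, counted from the minimum at the reactant end of the path, by 1.2 kcal/mol.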